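`CCCC1([S@H+:4][Si-:2](C)C)CC1`

A: Look at the left side. S4 carries H4, a positive formal charge and a ring carbon; that carbon belongs to a three-membered carbon ring and also bears a propyl chain. Si2, bonded to S4, carries two methyl groups and a negative formal charge.

B: And the step as a whole?

A: As drawn: `CCCC1([S@H+:4][Si-:2](C)C)CC1>>CCCC1([S:4][SiH:2](C)C)CC1`.

B: Which bonds must change?

A: S4-H4 breaks and Si2-H4 forms. On the right, the former H4 stands on Si2 beside both methyl groups, and neither S4 nor Si2 has a formal charge.

B: How is the step classed?

A: As drawn, from left to right, this step is a shift of a hydrogen from sulfur to silicon in the Lewis adduct of a silylene with a single thiol molecule, the second half of the insertion into the S-H bond, computed in the gas phase.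

B: At which level was the geometry found?

A: The saddle point and the minima on both sides were optimised at B3LYP-D3(BJ)/def2-SVP. Every other level here is a single point on those geometries.

B: Two other levels then stand open, B3LYP-D3(BJ)/def2-TZVP and PBE0-D3(BJ)/def2-SVP. What does going to each do to the barrier? And how high is the barrier at each of the three?

A: Fix the convention before any number. Let us take the setting, unless another is named: electronic energy, B3LYP-D3(BJ)/def2-SVP, the gas phase, with a barrier measured from the reactant at its lowest located minimum.

B: Begin with the change of basis set.

A: From B3LYP-D3(BJ)/def2-SVP to B3LYP-D3(BJ)/def2-TZVP//B3LYP-D3(BJ)/def2-SVP the barrier, counted from the reactant at its lowest located minimum, moves by 1.0 kcal/mol: the two values count as about the same; both barriers are in electronic energy in the gas phase.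

B: Now the remaining level.

A: From B3LYP-D3(BJ)/def2-SVP to PBE0-D3(BJ)/def2-SVP//B3LYP-D3(BJ)/def2-SVP the barrier, counted from the reactant at its lowest located minimum, moves by 0.4 kcal/mol: the two values count as about the same; both barriers are in electronic energy in the gas phase.

B: What are the barriers themselves?

A: In the calculation, the barrier in electronic energy above the reactant at its lowest located minimum in the gas phase, always with the saddle point and the minima on both sides as optimised at B3LYP-D3(BJ)/def2-SVP, comes to 10.5 kcal/mol at B3LYP-D3(BJ)/def2-SVP, 11.5 kcal/mol at B3LYP-D3(BJ)/def2-TZVP and 10.1 kcal/mol at PBE0-D3(BJ)/def2-SVP.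

B: One question stays open. With S4-H4 gone and Si2-H4 in place, where does the product stand against the reactant?

A: The step comes out with a -53.0 kcal/mol reaction energy at B3LYP-D3(BJ)/def2-SVP in the gas phase, in electronic energy, between the reactant and the product, each at its lowest located minimum. The next level gives a -53.2 kcal/mol reaction energy at B3LYP-D3(BJ)/def2-TZVP//B3LYP-D3(BJ)/def2-SVP in the gas phase, in electronic energy, between the reactant and the product, each at its lowest located minimum. Beside these stands a -54.6 kcal/mol reaction energy at PBE0-D3(BJ)/def2-SVP//B3LYP-D3(BJ)/def2-SVP in the gas phase, in electronic energy, between the reactant and the product, each at its lowest located minimum.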